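`C/[N:4]=[N+:6](\C)[N-:9]C(=O)C(F)(F)F.COC(=O)[CH:2]=[CH2:3]>>COC(=O)[C@@H:2]1[N:4](C)[N:6](C)[N:9](C(=O)C(F)(F)F)[CH2:3]1`

`C/[N:4]=[N+:6](\C)[N-:9]C(=O)C(F)(F)F.C[CH:2]=[CH2:3]>>C[N:4]1[N:6](C)[N:9](C(=O)C(F)(F)F)[CH2:3][C@H:2]1C`

Taken from left to right as drawn, each of the two reactions is a 1,3-dipolar cycloaddition of an azimine to an alkene.

Same in both: the left-hand side holds the azimine `C/[N:4]=[N+:6](\C)[N-:9]C(=O)C(F)(F)F`, a chain of three nitrogens, N4, N6 and N9. N4 carries a methyl and is drawn double-bonded to N6. N6 carries a methyl too, plus the positive charge. N9 carries the negative charge and a trifluoroacetyl group. Its partner on the left is an alkene with the double bond C2-C3, and C3 is a methylene end. In the methoxycarbonyl member that alkene is `C=CC(=O)OC`; in the methyl member it is `C=CC`.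

The right-hand side of each member is one molecule, drawn with a five-membered ring and no formal charges. Going round the ring: C2, N4, N6, N9, C3, back to C2. For both members, N4-C2 forms and N9-C3 forms. N4-N6 drops to a single bond, and C2-C3 drops to a single bond. Neither member loses a connection between two atoms outright.

The one group that changes sits on C2: methoxycarbonyl in the methoxycarbonyl member, methyl in the methyl member. Careful, that methyl is a separate group from the ones on N4 and N6. On the left, the changed group stands directly on an alkene carbon whose bonds change. On the right, it stands on the ring carbon C2, which is bonded to N4 and C3.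

The same structures, those optimised at B3LYP-D3(BJ)/def2-SVP, are used at both levels; only the level changes; the reaction energies stay electronic and in the gas phase; both reaction energies are defined alike: the difference between the separate, relaxed molecules of the two sides, with the left-hand side subtracted; which member has the lower, that is the more negative, reaction energy is said only for differences above 1.0 kcal/mol.

At B3LYP-D3(BJ)/def2-SVP, -43.7 kcal/mol is computed as the reaction energy of the methoxycarbonyl member, -44.8 kcal/mol as that of the methyl member, so that the methyl member lies 1.1 kcal/mol lower.

The methoxycarbonyl member's reaction energy at B3LYP-D3(BJ)/def2-TZVP amounts to -32.2 kcal/mol, the methyl member's to -34.9 kcal/mol; the methyl member's reaction energy is the lower of the two, by 2.7 kcal/mol.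

On paper, the methyl member's reaction forwards and the methoxycarbonyl member's backwards add up to an exchange, whose energy is the methyl member's reaction energy less the methoxycarbonyl member's.

The shifts from B3LYP-D3(BJ)/def2-SVP to B3LYP-D3(BJ)/def2-TZVP are +11.5 kcal/mol (the methoxycarbonyl member) and +9.9 kcal/mol (the methyl member); the difference was -1.1 kcal/mol and becomes -2.7 kcal/mol: a change of 1.6 kcal/mol.

In this class, where 300 pairs of 222 reactions are counted, this change of level shifts a reaction energy by 10.1 kcal/mol and the difference within a pair by 0.6 kcal/mol, median sizes; in eight pairs out of ten the difference changes by at most 1.4 kcal/mol; for the 235 pairs that can be ranked at B3LYP-D3(BJ)/def2-SVP, the ranking at B3LYP-D3(BJ)/def2-TZVP is the same in 212, reversed in 1 and too close to call in 22; this pair is one of the pairs counted for the class.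

Given a further pair from this class, the difference at B3LYP-D3(BJ)/def2-TZVP can be put equal to the one at B3LYP-D3(BJ)/def2-SVP, a rule that is off by 1.4 kcal/mol or less eight times out of ten; in 212 of the 235 ranked pairs the lower member stays the same; one reaction energy alone shifts by 10.1 kcal/mol in the median, at least double the 0.6 kcal/mol of a difference; the 1.4 kcal/mol reflects how the differences scatter, not how accurate either level is.

The rule, applied to this pair, misses by 1.6 kcal/mol, outside the 1.4 kcal/mol allowed; and the methyl member keeps the lower reaction energy from B3LYP-D3(BJ)/def2-SVP to B3LYP-D3(BJ)/def2-TZVP.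

How often such an estimate holds was counted on some computed cases of the class; for further cases it may hold less often.

With the geometries unchanged, a better level, ωB97M-V/def2-TZVP, gives reaction energies of -44.1 kcal/mol for the methoxycarbonyl member and -45.6 kcal/mol for the methyl member.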